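The question is which bonds have to be made and broken in `COC(OC)[C:6]1=[C:2](C)[C:4](=O)[C:3](=[O:7])[O:1]1>>COC(OC)[C:6]([C:2](C)=[C:4]=O)=[O:1].[C-:3]#[O+:7]`, and what stands at the reacting atoms. As drawn, from left to right, this step is a loss of carbon monoxide from a furan-2,3-dione to an alpha-oxoketene.

O1-C3 and C3-C4 have to be broken, and no bond has to be made between atoms that start apart. The reactant is a five-membered ring of O1, C3, C4, C2 and C6. C3 carries O7 as a carbonyl oxygen and is bonded to the ring oxygen O1, while C4 carries a second carbonyl oxygen, which has no label. C2 bears a methyl group, and C6 bears a dimethoxymethyl group. Both broken bonds end at C3, and C3 and O7 make up the carbon monoxide, drawn with a formal negative charge on C3 and a formal positive charge on O7. There, C3-O7 rises to a triple bond. The ring opens to a chain in which O1-C6 rises to a double bond, giving a ketone at C6. C2-C6 drops to a single bond and C4-C2 rises to a double bond. C4 then carries two double bonds, one to C2 and one to its oxygen.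

The structures are the gas-phase ones throughout, and a solvent model is laid on them in single-point calculations; barriers are heights above the reactant at its lowest located minimum; the level is B3LYP-D3(BJ)/def2-SVP throughout, and the kind of energy is electronic. For this step the calculation gives a barrier of 29.6 kcal/mol in the gas phase and of 33.3 kcal/mol in a conductor-like polarizable continuum model of acetonitrile: the change of medium shifts the barrier by +3.7 kcal/mol. Among the steps counted for the class, 368 in all, the median of the shifts is +3.1 kcal/mol, and +1.8 kcal/mol to +3.7 kcal/mol is the span of eight in ten; this step belongs to those counted and lies at the upper edge of that span. Where a further step of this class comes in, the estimate of the barrier in the conductor-like model of acetonitrile is the value in the gas phase plus 3.1 kcal/mol, the margin being 1.3 kcal/mol (so far does the span reach from its median); that margin is on the change of medium alone. With this step's own numbers the rule reads 29.6 kcal/mol plus 3.1 kcal/mol, or 32.7 kcal/mol, and the calculation in the conductor-like model of acetonitrile has 33.3 kcal/mol, so that 0.6 kcal/mol lies between the two, inside the margin; had nothing been added, 3.7 kcal/mol would lie between the two.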